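Question: for the step `c1ccc(C[C:1]([CH2:4][CH2:5][CH:3]=[CH2:8])=[CH2:2])cc1>>c1ccc(C[C:1](=[CH2:4])[CH2:2][CH2:8][CH:3]=[CH2:5])cc1`, which bonds change, how high is the barrier, and where does the transition state lie?

A benzyl group sits on C1, and C1 is the inner carbon of the double bond to the methylene end C2. C1 also carries C4, a methylene joined to the methylene C5. C5 is joined to C3, the inner carbon of the vinyl group that ends in C8. The phenyl ring is joined to C1 through a methylene and stands on no reacting atom itself. C8-C2 forms and C5-C4 breaks. C3-C5 rises to a double bond, C4-C1 rises to a double bond, C8-C3 drops to a single bond and C1-C2 drops to a single bond. At the transition state the reacting atoms form a ring of six atoms in the chair shape.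

The step drawn here, read from left to right, is a Cope rearrangement.

The molecules on the two sides of this step are the same, though atoms have changed places: the step is degenerate.

From these structures one would expect a passage in a single stage with no intermediate. The forecaster reasoned that a product with the connectivity of the reactant should place the transition state at the midpoint. It expected the two bonds to change together. The forecaster argued that a methylene insulates the phenyl ring from the reacting atoms, so the benzyl group should act as a plain alkyl group. The barrier should then stay close to that of the unsubstituted parent diene.

Now the path. Energies are given in electronic energy at B3LYP-D3(BJ)/def2-SVP in the gas phase and a barrier is counted from the minimum at the reactant end of the path, unless something else is named. The bond orders are of Wiberg's kind, in the IAO basis. The atoms to watch are the pair C8 and C2 and the pair C5 and C4: 3% into the stretch of the path in which the bonds change, the electronic energy at B3LYP-D3(BJ)/def2-SVP in the gas phase stands at 11.8 kcal/mol above the minimum at the reactant end of the path; C8-C2 is 2.56 Å long (bond order 0.06), C5-C4 is 1.59 Å long (0.94).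

Where does the transition state lie? 50% of the stretch of the path in which the bonds change lies before the transition state.

How do the two bonds compare at that saddle point? At the transition state, C5-C4 and C8-C2 are about equally far along. The blind forecast that the transition state would be central holds: at the transition state the two forming and breaking bonds stand, on average, at 50% of their change in bond order; under 40% counts as early and over 60% as late, so it is central; the per cent of the stretch measures something else, the place on the way.

How high is the transition state? The calculation gives a barrier that comes to 39.1 kcal/mol above the minimum at the reactant end of the path, in electronic energy at ωB97M-V/def2-TZVP//B3LYP-D3(BJ)/def2-SVP in the gas phase. The path itself has a barrier that comes to 33.2 kcal/mol above the minimum at the reactant end of the path, in electronic energy at B3LYP-D3(BJ)/def2-SVP in the gas phase. The blind forecast of 33.0 kcal/mol for the barrier in electronic energy above the minimum at the reactant end of the path at B3LYP-D3(BJ)/def2-SVP in the gas phase was 0.2 kcal/mol too low, which counts as a hit.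

Now the course of the bond changes along the path. The blind forecast that the path would run in one stage holds: along the path the bonds change in one stage.

And do C8-C2 and C5-C4 change together or one after the other? The forecast that the two bonds would change together along the path is left without a verdict here.

Turn then to C8-C2 and C5-C4 once more: 73% into the stretch of the path in which the bonds change, the electronic energy at B3LYP-D3(BJ)/def2-SVP in the gas phase stands at 24.9 kcal/mol above the minimum at the reactant end of the path; C8-C2 is 1.81 Å long (bond order 0.80), C5-C4 is 2.29 Å long (0.20).

The path goes on beyond the point at 73% of that stretch: the energy there is still 24.9 kcal/mol above the minimum at the product end of the path.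

Last comes a reaction energy of 0.0 kcal/mol between the minima at the two ends of the path, in electronic energy at B3LYP-D3(BJ)/def2-SVP in the gas phase.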